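How high is the climb from the open chain to the ring in `O=[C:9]=[CH:1]/[CH:6]=[CH:5]\[CH:8]=[CH:2]\Cl>>O=[C:9]1[CH:1]=[CH:6][CH:5]=[CH:8][C@@H:2]1Cl`? The step drawn here, read from left to right, is a six-electron ring closure of a dienylketene to a cyclohexa-2,4-dienone. The structures show what has to change. C9 is the ketene carbon: it carries the oxygen and a double bond to C1. At the other end of the chain, C2 bears the chlorine and one hydrogen. The product is a six-membered ring. The one new sigma bond is C9-C2, and it closes that ring. C1-C6 and C5-C8 each rise to a double bond, while C9-C1, C6-C5 and C8-C2 each drop to a single bond. No bond breaks. Three questions follow from this. How far apart are C9 and C2 at the transition state? How far has each of the six bonds moved there? What charge do the two ends of the new bond carry on the way? Here, by bond order is meant the Wiberg bond order in the IAO basis, by charge the IAO charge, at B3LYP-D3(BJ)/def2-SVP. The optimised transition state has C9-C2 measuring 2.20 Å at the transition state, against C9-C2 measuring 1.54 Å at the product end of the path. In terms of bond order, C9-C2 stands at 28% of its change in bond order at the transition state. The two bonds bound for double-bond character appear as C1-C6 with a bond order of 1.31 and C5-C8 with a bond order of 1.30. The three bound for single-bond character appear as C9-C1 with a bond order of 1.43, C6-C5 with a bond order of 1.52 and C8-C2 with a bond order of 1.52. The ketene carbon enters as C9 with a charge of 0.44 e at the reactant end of the path and continues as C9 with a charge of 0.39 e at the transition state. Its partner enters as C2 with a charge of -0.16 e at the reactant end of the path and continues as C2 with a charge of -0.21 e at the transition state. Along the reaction coordinate, the transition state is early, and the path runs in one stage. That leaves the energies, and for these, unless something else is named, an energy here is an enthalpy at ωB97M-V/def2-TZVP on geometries from B3LYP-D3(BJ)/def2-SVP in the gas phase, and a barrier is counted from the minimum at the reactant end of the path. The calculation assigns the step a barrier in enthalpy above the minimum at the reactant end of the path at ωB97M-V/def2-TZVP//B3LYP-D3(BJ)/def2-SVP in the gas phase that comes to 10.0 kcal/mol. The ring then stands at the end of the step with a -23.6 kcal/mol reaction energy in enthalpy between the minima at the two ends of the path at ωB97M-V/def2-TZVP//B3LYP-D3(BJ)/def2-SVP in the gas phase.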